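Question: starting from `C[C:5](=O)[C@H:6](C)/[CH:9]=[CH:7]\N` and ending at `C[C:5](=O)[C@@H:7](N)/[CH:9]=[CH:6]\C`, how high is the barrier for moving the acetyl carbon C5 from C6 to C7, and what does the transition state look like?

The forecaster saw a shift of an acyl group across the three-carbon unit C6, C9, C7. In the drawn structures C6-C5 breaks and C5-C7 forms. C6-C9 rises to a double bond and C9-C7 drops to a single bond. The reacting atoms C5, C6, C9 and C7 form a ring of four atoms at the transition state.

The forecaster reasoned that such a shift of a plain alkyl group would be very costly. It reasoned that an acyl group should behave differently, since its carbonyl carbon could take up electron density. The forecaster pictured the amino group on C7 pushing its lone pair into the alkene, and it thought that this push would weaken the bond from C6 to the acetyl carbon. The acetyl fragment was expected to hover over the three-carbon unit as one partner of a tight ionic pair. The forecaster argued that this assistance would bring the barrier down from that of an unassisted carbon shift, but it expected the separation of charge to remain expensive without a surrounding medium. The forecaster judged, probably wrongly since only the reactant has its amino group conjugated with the alkene, that neither side would have a decisive advantage from conjugation, so it expected the transition state to sit in the middle of the path. Both partial bonds should then be stretched to similar lengths, and the breaking bond was expected to be marginally the shorter of the two.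

Now the calculation, beginning with geometry. The breaking bond starts from a C6-C5 distance of 1.53 Å at the reactant end of the path, and the optimised saddle point has a C6-C5 distance of 2.26 Å at the transition state. On this bond, the forecast of 2.20 Å for C6-C5 came out 0.06 Å too short, which counts as a hit. The new bond appears at the saddle point as a C5-C7 distance of 2.15 Å, on its way to a C5-C7 distance of 1.55 Å at the product end of the path. The blind forecast of 2.25 Å for C5-C7 at the transition state came out 0.10 Å too long, which counts as a hit. The guess that the breaking bond would be the shorter of the two did not hold, however, as it is the longer at the saddle point.

The next question is how far each bond has come. For what follows, charges are IAO charges and bond orders are Wiberg bond orders in the IAO basis, at B3LYP-D3(BJ)/def2-SVP. By that measure C6-C5 has made 70% of its change in bond order at the transition state, whereas C5-C7 has made 30% of its change in bond order. Across the pair, the two forming and breaking bonds have made 50% of their change in bond order on average. As to the place of the saddle point on the path, the blind forecast that the transition state would be central holds: this is a central transition state.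

What remains is the energy. By convention, barriers are counted from the minimum at the reactant end of the path; unless something else is named they are given in electronic energy, in the gas phase, at ωB97M-V/def2-TZVP//B3LYP-D3(BJ)/def2-SVP. Between the two minima the calculation finds a reaction energy of 8.0 kcal/mol in electronic energy between the minima at the two ends of the path at ωB97M-V/def2-TZVP//B3LYP-D3(BJ)/def2-SVP in the gas phase. The climb to the four-membered saddle point comes out as a barrier in electronic energy above the minimum at the reactant end of the path at ωB97M-V/def2-TZVP//B3LYP-D3(BJ)/def2-SVP in the gas phase that comes to 68.3 kcal/mol. Regarding that height, the blind forecast of 33.0 kcal/mol for the barrier in electronic energy above the minimum at the reactant end of the path at ωB97M-V/def2-TZVP//B3LYP-D3(BJ)/def2-SVP in the gas phase came out 35.3 kcal/mol too low.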